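In `NC(=O)[C@H]1CO1` a primary amide group sits on one carbon of a three-membered ring made of two carbons and one oxygen. With labels, `N[C:8](=[O:1])[C@@H:3]1[O:6][CH2:4]1`, the ring atoms are C3, C4 and O6. C3 carries the amide carbon C8, whose carbonyl oxygen is O1. C4 is the methylene end of the ring, and H4 is one of its two hydrogens. The product `N/[C:8]([OH:1])=[CH:3]/[O+:6]=[CH-:4]` is an open chain in which O6 bears a formal positive charge and C4 a formal negative one.

Reading one drawing against the other gives the changes. O1-H4 forms and C4-H4 breaks, so a hydrogen passes from the ring methylene to the carbonyl oxygen. C3-C4 breaks, and the small ring is gone. C8-O1 drops to a single bond, C8-C3 rises to a double bond, and C4-O6 rises to a double bond. At the saddle point, five of the six named atoms form a ring, and one of the changing bonds lies outside it.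

The saddle point and the minima on both sides were optimised at B3LYP-D3(BJ)/def2-SVP; every other level is a single point on those structures. How high is the barrier of this step, how does the product minimum stand against the reactant minimum, and how does each answer depend on the level named? A convention comes ahead of the energies: what follows is electronic energy at B3LYP-D3(BJ)/def2-SVP in the gas phase wherever nothing else is named, with each barrier counted from the minimum at the reactant end of the path.

For the climb to the saddle point the geometry's own level yields an 85.0 kcal/mol barrier in electronic energy above the minimum at the reactant end of the path at B3LYP-D3(BJ)/def2-SVP in the gas phase. Between the two ends lies a 67.0 kcal/mol reaction energy in electronic energy between the minima at the two ends of the path at B3LYP-D3(BJ)/def2-SVP in the gas phase.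

With the dispersion term left out, the calculation has an 85.6 kcal/mol barrier in electronic energy above the minimum at the reactant end of the path at B3LYP/def2-SVP//B3LYP-D3(BJ)/def2-SVP in the gas phase. As to that term, at B3LYP-D3(BJ)/def2-SVP, in electronic energy, the D3(BJ) dispersion term moves the barrier, counted from the minimum at the reactant end of the path, by 0.7 kcal/mol, which counts as about the same. The accompanying value for the whole step is a 67.1 kcal/mol reaction energy in electronic energy between the minima at the two ends of the path at B3LYP/def2-SVP//B3LYP-D3(BJ)/def2-SVP in the gas phase.

The remaining level differs in both functional and basis set, and it returns an 87.8 kcal/mol barrier in electronic energy above the minimum at the reactant end of the path at M06-2X/def2-TZVP//B3LYP-D3(BJ)/def2-SVP in the gas phase. Its value for the step as a whole is a 69.9 kcal/mol reaction energy in electronic energy between the minima at the two ends of the path at M06-2X/def2-TZVP//B3LYP-D3(BJ)/def2-SVP in the gas phase. Set against the geometry's own level, in electronic energy in the gas phase, the change from B3LYP-D3(BJ)/def2-SVP to M06-2X/def2-TZVP//B3LYP-D3(BJ)/def2-SVP raises the barrier, counted from the minimum at the reactant end of the path, by 2.8 kcal/mol.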